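What sits on the reacting atoms? The drawing has to answer that: `C[C:11]1=[C:9](C#N)[C@:5]2(C#N)[CH:4]=[CH:6][C@H:7]1[CH2:2][CH2:3]2>>C[c:11]1[cH:7][cH:6][cH:4][c:5](C#N)[c:9]1C#N.[CH2:2]=[CH2:3]`. The bridgehead C5 carries a cyano group, and the other bridgehead, C7, carries a hydrogen. Next to C5 stands C9 with another cyano group; next to C7 stands C11 with a methyl group. So the two bridgeheads differ, and so do their neighbours. Between the bridgeheads runs a bridge of two methylene carbons, C2 and C3, and beside it a bridge of two carbons joined by a double bond, C4 and C6. The bonds C5-C3 and C7-C2 must break, and C2-C3 rises to a double bond as ethene leaves. The six-membered ring of C4, C5, C6, C7, C9 and C11 stays, now with the methyl group and both cyano groups on it.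

As drawn, from left to right, this step is a retro-Diels-Alder loss of an alkene from a bicyclooctadiene to an arene.

What has to be known next? Where the geometries come from: the saddle point and the minima on both sides were optimised at B3LYP-D3(BJ)/def2-SVP, and each other level here is a single point on those geometries. How high is the barrier at each level? How do the two sides of the step lie against each other? And how many kilocalories separate one level's barrier from another's?

What follows is electronic energy at B3LYP-D3(BJ)/def2-SVP in the gas phase wherever nothing else is named, with each barrier counted from the reactant at its lowest located minimum. For this step the calculation finds a barrier in electronic energy above the reactant at its lowest located minimum at B3LYP-D3(BJ)/def2-SVP in the gas phase that comes to 28.4 kcal/mol. A single point on the same structures brings a barrier in electronic energy above the reactant at its lowest located minimum at M06-2X/6-31G(d)//B3LYP-D3(BJ)/def2-SVP in the gas phase that comes to 34.4 kcal/mol. The remaining single point returns a barrier in electronic energy above the reactant at its lowest located minimum at PBE0-D3(BJ)/def2-SVP//B3LYP-D3(BJ)/def2-SVP in the gas phase that comes to 34.7 kcal/mol.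

Now the two sides, the reactant against the arene `Cc1cccc(C#N)c1C#N` with ethene. The starting value is a reaction energy in electronic energy between the separate, relaxed molecules of the two sides at B3LYP-D3(BJ)/def2-SVP in the gas phase that comes to -0.4 kcal/mol. The single point taken up above yields a reaction energy in electronic energy between the separate, relaxed molecules of the two sides at M06-2X/6-31G(d)//B3LYP-D3(BJ)/def2-SVP in the gas phase that comes to 5.7 kcal/mol. The remaining one yields a reaction energy in electronic energy between the separate, relaxed molecules of the two sides at PBE0-D3(BJ)/def2-SVP//B3LYP-D3(BJ)/def2-SVP in the gas phase that comes to 10.0 kcal/mol.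

That leaves the gap between the barriers, taken level by level in the same order. Here, with B3LYP-D3(BJ)/def2-SVP as the reference, M06-2X/6-31G(d)//B3LYP-D3(BJ)/def2-SVP gives a barrier, counted from the reactant at its lowest located minimum, that is 6.0 kcal/mol higher, in electronic energy in the gas phase. Then, with B3LYP-D3(BJ)/def2-SVP as the reference, PBE0-D3(BJ)/def2-SVP//B3LYP-D3(BJ)/def2-SVP gives a barrier, counted from the reactant at its lowest located minimum, that is 6.3 kcal/mol higher, in electronic energy in the gas phase.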